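`C[C:7](C#N)=[N+:8]=[N-:2].CS(=O)(=O)[C:4]#[N:3]`

Five atoms make up the ring in which the bonds change: C7, N8, N2, N3 and C4. The reaction as drawn is `C[C:7](C#N)=[N+:8]=[N-:2].CS(=O)(=O)[C:4]#[N:3]>>CS(=O)(=O)[C:4]1=[N:3][N:2]=[N:8][C@:7]1(C)C#N`. The step drawn here, read from left to right, is a 1,3-dipolar cycloaddition of a diazo compound to a nitrile.

On the left stands the diazo compound. Its C7 carries a methyl group and a cyano group and is doubly bonded to N8, the central nitrogen, which bears a formal positive charge; the terminal nitrogen N2 bears a formal negative charge. In the nitrile, C4 carries the methylsulfonyl group and is triply bonded to N3. Two bonds form, C7-C4 and N2-N3, and each joins one partner to the other, so a five-membered ring closes. In that ring C7-N8 drops to a single bond, and C4-N3 is drawn as a double bond. The drawn product has no formal charges. C7 ends up with four different groups: methyl, cyano, N8 and C4. The methylsulfonyl group stays on C4, and the cyano group on C7 is drawn unchanged.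

What follows is electronic energy at B3LYP-D3(BJ)/def2-SVP in the gas phase wherever nothing else is named, with each barrier counted from the complex of the two partners. The bond orders are of Wiberg's kind, in the IAO basis and the charges are IAO charges. The atoms to watch are C7 with C4 and N2 with N3: 2% into the stretch of the path in which the bonds change, the electronic energy at B3LYP-D3(BJ)/def2-SVP in the gas phase stands at 6.2 kcal/mol above the complex of the two partners; C7-C4 is 2.59 Å long (bond order 0.07), N2-N3 is 2.71 Å long (0.04).

Where does the transition state lie? The transition state comes at 43% of the stretch of the path in which the bonds change. How far have the bond changes come at that point? Judged by how far the bond changes have come at the transition state, 34% on average (under 40% early, over 60% late), the transition state is early; the per cent of the stretch says where it lies on the way, which is another measure. How high is the transition state? The calculation gives a 14.0 kcal/mol barrier in electronic energy above the complex of the two partners at B3LYP-D3(BJ)/def2-SVP in the gas phase. Beside it stands a 16.6 kcal/mol barrier in electronic energy above the complex of the two partners at ωB97M-V/def2-TZVP//B3LYP-D3(BJ)/def2-SVP in the gas phase.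

Which of the two new bonds has come further at the transition state? C7-C4 is further along than N2-N3 at the transition state. Along the path the bonds change in one stage. Within that, do the two new bonds change together or one after the other? Along the path N2-N3 lags behind C7-C4. In figures, C7-C4 reaches half of its change at 46% of the stretch of the path in which the bonds change, and N2-N3 reaches half of its change at 67% of that stretch.

Beyond the transition state, the same two pairs of atoms, C7 with C4 and N2 with N3, are the ones to read again: 51% into the stretch of the path in which the bonds change, the electronic energy at B3LYP-D3(BJ)/def2-SVP in the gas phase stands at 12.9 kcal/mol above the complex of the two partners; C7-C4 is 1.87 Å long (bond order 0.57), N2-N3 is 2.28 Å long (0.32).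

The point at 51% of that stretch is not the path's end: its energy stands 18.1 kcal/mol above the minimum at the product end of the path. The step has a reaction energy in electronic energy between the minima at the two ends of the path at B3LYP-D3(BJ)/def2-SVP in the gas phase that comes to -5.2 kcal/mol.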